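Which groups sit on the atoms that react? The step is drawn as `COC(=O)O[C:1]1=[C:9](C(=O)OC)[C:2](=[O:10])[C:8](=[O:4])[O:7]1>>COC(=O)O[C:1]([C:9](C(=O)OC)=[C:2]=[O:10])=[O:7].[C-:8]#[O+:4]`. The reactant holds a five-membered ring of C1, C9, C2, C8 and O7. C1 carries the methoxycarbonyloxy group and is double-bonded to C9, and C9 carries the methyl ester group. Next to C9 stands C2, a ketone carbon bearing O10. Next to C2 stands C8, a carbonyl carbon bearing O4. O7 links C8 back to C1 and closes the ring.

What leaves the ring? C8 and O4 depart as `[C-:8]#[O+:4]`, carbon monoxide. C8 has two ring bonds, and both must go: O7-C8 breaks and C8-C2 breaks in the same step. C8-O4 ends as the triple bond of the small product.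

What remains of the ring? An open chain remains, `COC(=O)O[C:1](=[O:7])[C:9](=[C:2]=[O:10])C(=O)OC`. O7 stays on C1, and O7-C1 rises to a double bond. C9-C1 drops to a single bond, and C2-C9 rises to a double bond. C2 is then joined to C9 and O10 alone, and it is the middle carbon of a ketene group. C1 is now a carbonyl carbon that still holds the oxygen of the carbonate group.

Which parts of the reactant stay as drawn? The methyl ester group on C9 and the methoxycarbonyloxy group on C1 appear in the open chain with their own bonds in place. Every atom of the reactant is found again in the two products, so nothing else enters or leaves.

How high is the saddle point that joins these structures?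

No structure was relaxed in a solvent: each number there rests on single points at the gas-phase geometries and is set against the gas phase; energies are electronic, at B3LYP-D3(BJ)/def2-SVP, the barrier counted from the minimum at the reactant end of the path; 0.5 kcal/mol or less counts as about the same. In the calculation, this ring opening has a barrier of 20.1 kcal/mol in the gas phase. For acetonitrile, the conductor-like model raises the barrier by 2.0 kcal/mol; SMD raises it by 3.0 kcal/mol. For toluene, the conductor-like model raises the barrier by 1.1 kcal/mol; SMD raises it by 2.0 kcal/mol. Of the two solvents in the conductor-like model, acetonitrile gives the higher barrier, by 0.9 kcal/mol.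

What charge do the labelled atoms bear at the saddle point?

The charges are IAO charges. The labelled atoms are the ring carbons C1, C9, C2 and C8, the ring oxygen O7, and the carbonyl oxygens O10 on C2 and O4 on C8, and at them O7-C8 and C8-C2 break, O7-C1 and C2-C9 rise to double bonds, C9-C1 drops to a single bond and C8-O4 ends as a triple bond. At the transition state the labelled atoms bear about as much charge, signs aside, as at the reactant end of the path. Of every 100 steps computed alike whose labelled atoms bear about as much charge, signs aside, at the transition state, acetonitrile in the conductor-like model lowers the barrier in 48, leaves it about the same in 35 and raises it in 17: this step is one of the 17 with the higher barrier; in SMD acetonitrile raises this step's barrier.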